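In `C/[CH:7]=[CH:4]/[CH-:3][N+:2]#[C:9]c1cc(F)cc(F)c1>>C[C@H:7]1[CH:4]=[CH:3][N:2]=[C:9]1c1cc(F)cc(F)c1`, the two atoms that have to join each carry one group: C9 bears a phenyl ring with two fluorine atoms, and C7 bears a methyl group. C7 is the methyl-bearing end of a carbon-carbon double bond, and C9 is the carbon at the end of the triple bond from N2. The formal positive charge stands on N2 and the formal negative charge on C3, the atom between N2 and C4.

The step drawn here, read from left to right, is a 1,5-electrocyclisation of a C-vinyl nitrile ylide.

The product is drawn with a ring of five atoms. One bond forms, C9-C7. C3-C4 rises to a double bond, C4-C7 drops to a single bond, and N2-C9 drops from a triple to a double bond. C3-N2 is drawn as a single bond on both sides. The drawing leaves open how these changes are spaced along the path. How far has C9-C7 come at the transition state, what has happened to its neighbouring bonds by then, and how high is the barrier?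

In what comes next, the bond orders are of Wiberg's kind, in the IAO basis and the charges are IAO charges, at B3LYP-D3(BJ)/def2-SVP. The calculation locates a saddle point with a single imaginary frequency of 283i cm-1. Its geometry has C9-C7 measuring 2.44 Å at the transition state, and the closed ring has C9-C7 measuring 1.52 Å at the product end of the path. The bond between these two carbons shows a bond order of 0.31 for C9-C7 at the transition state, and C9-C7 has made 25% of its change in bond order. The neighbouring bonds in the chain show a bond order of 1.34 for C3-C4, a bond order of 1.54 for C4-C7 and a bond order of 1.41 for C3-N2. This is an early transition state, and along the path the bonds change in one stage.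

Does either of the two joining carbons change its charge on the way to this point? The calculation sets a charge of -0.06 e on C9 at the reactant end of the path beside a charge of 0.01 e on C9 at the transition state. The partner atom shows a charge of -0.12 e on C7 at the reactant end of the path beside a charge of -0.14 e on C7 at the transition state.

That leaves the energy of the step. Here energies are given in electronic energy at ωB97M-V/def2-TZVP//B3LYP-D3(BJ)/def2-SVP in the gas phase and a barrier is counted from the reactant at its lowest located minimum, unless something else is named. The climb to the saddle point is a barrier that comes to 9.3 kcal/mol in electronic energy above the reactant at its lowest located minimum at ωB97M-V/def2-TZVP//B3LYP-D3(BJ)/def2-SVP in the gas phase. Where the step ends is given by a reaction energy that comes to -49.1 kcal/mol in electronic energy between the reactant and the product, each at its lowest located minimum at ωB97M-V/def2-TZVP//B3LYP-D3(BJ)/def2-SVP in the gas phase.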